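`c1ccc([CH:2]=[N+:9]=[N-:7])cc1.FC(F)(F)[C:4]#[N:6]`

The ring of atoms in which the bonds change has five members at the saddle point, C2, N9, N7, N6 and C4, and it belongs to this reaction: `c1ccc([CH:2]=[N+:9]=[N-:7])cc1.FC(F)(F)[C:4]#[N:6]>>FC(F)(F)[C:4]1=[N:6][N:7]=[N:9][C@@H:2]1c1ccccc1`. As drawn, from left to right, this step is a 1,3-dipolar cycloaddition of a diazo compound to a nitrile.

Now the partners, one at a time. The diazo compound is phenyldiazomethane, `[N-:7]=[N+:9]=[CH:2]c1ccccc1`. Its chain of three atoms runs C2, N9, N7. C2 is the carbon end and carries one hydrogen and the phenyl ring, so the ring is attached directly to a reacting atom. N9 is the middle atom, drawn with the formal plus charge. N7 is the terminal nitrogen, drawn with the formal minus charge and with no other substituent.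

The nitrile is trifluoroacetonitrile, `[N:6]#[C:4]C(F)(F)F`. C4 is the nitrile carbon, and its one substituent is the trifluoromethyl group, so three fluorines sit on the carbon next to C4. N6 is the terminal nitrogen and has no other neighbour.

Next, the bonds. C2-C4 is a new bond, joining the carbon end of the diazo compound to the nitrile carbon. N7-N6 is the other new bond, joining the two terminal nitrogens. Those two close the ring, and no bond breaks outright. C2-N9 drops to a single bond. C4-N6 goes from the triple bond of the nitrile to a double bond. N7-N9 is drawn double on both sides of the arrow, so the drawing alone says nothing of a change there.

The product is `FC(F)(F)[C:4]1=[N:6][N:7]=[N:9][C@@H:2]1c1ccccc1`, with a drawn ring of five members, two carbons and three nitrogens. Going round it: C4, N6, N7, N9, C2, and back to C4. The formal charges of the diazo unit are gone in this drawing. C2 now has four different neighbours, namely hydrogen, the phenyl ring, N9 and C4, and it is drawn with a defined configuration. C4 keeps the trifluoromethyl group and has three neighbours in the product, where it had two in the nitrile.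

Energies are electronic, at B3LYP-D3(BJ)/def2-SVP in the gas phase, counted from the complex of the two partners; how far a bond has come means the share made of its change in Wiberg bond order between the path's two ends. This step's barrier is 14.3 kcal/mol and its reaction energy -8.2 kcal/mol. The saddle point has C2-C4 at 2.00 Å (bond order 0.42) and N7-N6 at 2.35 Å (bond order 0.25). 34%: so far, on the mean, the two forming bonds have come at the saddle point; over 57 steps of the class, computed alike, the median is 33%, and the middle eight tenths run from 28% to 37%: this step lies inside that span. Of these steps the half with a reaction energy of -9.7 kcal/mol or under has its saddle points at a median of 31%, the other half at 36%: in this class the bonds have come less far at the saddle points of the more downhill steps; this step is of the less downhill half. Three classes computed alike, in the order of their median reaction energies, each with that median and with the median of how far the bonds have come at its saddle points: a [4+2] cycloaddition of an alpha-oxoketene with an alkyne to a 4H-pyran-4-one, 286 steps: -58.4 kcal/mol, 24%; this step's class, 57 steps: -9.7 kcal/mol, 33%; a [1,5]-sigmatropic hydrogen shift, 624 steps: -1.7 kcal/mol, 49%. In 56 of every 100 steps of this step's class the bond that stands in C2-C4's place is further along at the saddle point than the one in N7-N6's, in 0 the other way round; in 44 the two are level or no call can be made; in this step C2-C4 is the further along. In this step's class the bonds have come within 5 points of the class's median in eight of ten or more of the steps: so much to allow for on a next step of the class; less far the more downhill that next step is.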